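Let us take today's case slowly, starting from the drawing. The reactant is `COCC[S@](C)=O`, and with labels on the reacting atoms it is `CO[CH2:1][CH2:5][S@:4](C)=[O:6]`. What sits where? C1 is a carbon that carries a methoxy group and the hydrogen H1. Its neighbour C5 is a methylene carbon, and C5 is bonded to the sulfur S4. S4 carries a methyl group and the oxygen O6. You can trace a chain from H1 through C1, C5 and S4 to O6.

Now look at the products, `[CH2:5]=[CH:1]OC` and `C[S:4][OH:6]`. One is a vinyl ether, the other has a hydroxyl group on sulfur. Which bonds must change to get there? H1-C1 breaks. H1-O6 forms. C5-S4 breaks, and that cut separates the two fragments. C1-C5 rises to a double bond, and S4-O6 drops to a single bond. The whole change is `CO[CH2:1][CH2:5][S@:4](C)=[O:6]>>CO[CH:1]=[CH2:5].C[S:4][OH:6]`.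

That leaves you with several open questions. Does the path run through an intermediate or in a single sweep? Where on it does the transition state lie? How far has each of the three bonds come when the top is reached? And how high is the top?

Two conventions before any number. For the energies, the level is B3LYP-D3(BJ)/def2-SVP in the gas phase and the energies are given in electronic energy, unless something else is named; a barrier is counted from the minimum at the reactant end of the path. For the bonding, the bond orders are of Wiberg's kind, in the IAO basis and the charges are IAO charges.

Start at the reactant end and ask where H1 stands relative to its two partners, and how long the link from C5 to sulfur is. In the calculation, 1% into the stretch of the path in which the bonds change, the electronic energy at B3LYP-D3(BJ)/def2-SVP in the gas phase stands at 6.6 kcal/mol above the minimum at the reactant end of the path; H1-O6 is 1.99 Å long (bond order 0.05), H1-C1 is 1.11 Å long (0.89), C5-S4 is 2.01 Å long (0.78).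

What about the shape of the whole path? The computed profile settles that: the path runs in one stage. And where is the top? You find that the transition state lies at 54% of the stretch of the path in which the bonds change. Judging its character is the next thing to ask, and judged by how far the bond changes have come, the transition state is central.

Now the question of the three bonds at that top. How do they compare? According to the bond orders, H1-O6, H1-C1 and C5-S4 are about equally far along at the transition state.

Move on past the top and look at the same three distances again. Which atom holds H1 now, and what remains between C5 and S4? On the product side, 74% into the stretch of the path in which the bonds change, the electronic energy at B3LYP-D3(BJ)/def2-SVP in the gas phase stands at 16.3 kcal/mol above the minimum at the reactant end of the path; H1-O6 is 1.00 Å long (bond order 0.74), H1-C1 is 1.72 Å long (0.12), C5-S4 is 2.53 Å long (0.16).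

Compare those values for yourself with the ones from the reactant end; every one of the three bonds is there to be read.

One question is still open. How high is the climb? The path itself has a 26.0 kcal/mol barrier in electronic energy above the minimum at the reactant end of the path at B3LYP-D3(BJ)/def2-SVP in the gas phase. A second energy evaluation on the same geometries yields a 38.7 kcal/mol barrier in electronic energy above the minimum at the reactant end of the path at ωB97M-V/def2-TZVP//B3LYP-D3(BJ)/def2-SVP in the gas phase.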